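Which bonds change in `Brc1ccc(/[CH:5]=[CH:1]/[CH2:7][B:9]2OCCO2)cc1>>Brc1ccc([C@H:5]([CH:1]=[CH2:7])[B:9]2OCCO2)cc1`, what does each reacting atom bear on either side of the arrow, and how high is the barrier of this step?

In the reactant `Brc1ccc(/[CH:5]=[CH:1]/[CH2:7][B:9]2OCCO2)cc1`, a para-bromophenyl group and one hydrogen sit on C5, one end of the double bond C1-C5. C1, the other end of that bond, bears one hydrogen and the methylene carbon C7. C7 bears two hydrogens and is bonded to the boron atom B9, and B9 also carries two oxygen atoms. The double bond is drawn E. The boron-containing ring is five-membered as drawn: one boron, two oxygens and two methylene carbons. The step drawn here, read from left to right, is a 1,3-borotropic shift of an allylboron compound.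

Between the labelled atoms, one bond forms and one breaks: B9-C5 forms and B9-C7 breaks. The drawn structures also show a change in two carbon-carbon bonds: C1-C5 drops to a single bond, and C7-C1 rises to a double bond. The chain C5, C1, C7 stays connected in that sequence. The para-bromophenyl group and the boron-containing ring appear unchanged on both sides of the arrow.

The product `[CH2:7]=[CH:1][C@H:5]([B:9]1OCCO1)c1ccc(Br)cc1` has a terminal double bond, C7-C1, with two hydrogens on C7. C5 now bears B9 as well as the para-bromophenyl group, one hydrogen and C1, and it is drawn as a stereocentre, which the reactant does not have.

Gas phase, electronic energies, barriers from the reactant at its lowest located minimum; the geometries come from B3LYP-D3(BJ)/def2-SVP. This step's barrier is 39.0 kcal/mol at M06-2X/def2-TZVP and 40.5 kcal/mol at ωB97M-V/def2-TZVP: it moves by +1.5 kcal/mol. Its class, 47 steps computed alike, has a median of +1.5 kcal/mol for that change, with eight of ten from +1.2 kcal/mol to +1.7 kcal/mol: this step lies inside that span. In eight of ten or more of these steps the class's median, added to the barrier at M06-2X/def2-TZVP, gave the barrier at ωB97M-V/def2-TZVP to within 0.3 kcal/mol: on a next step of the class computed alike allow for that much. For this step too the sum came within the allowance: 40.5 kcal/mol, 0.0 kcal/mol from its barrier at ωB97M-V/def2-TZVP.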